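`CC(C)C[C:9]([CH2:1][O:8][CH:6]=[CH2:3])=[CH2:2]`

Let us put the bonds on the board. C3-C2 forms, and O8-C1 breaks. Those are the two sigma changes, and everything else is a reshuffling of the double bonds around them. Here is the starting material with our labels, `CC(C)C[C:9]([CH2:1][O:8][CH:6]=[CH2:3])=[CH2:2]`, and here is where we want to end, `CC(C)C[C:9](=[CH2:1])[CH2:2][CH2:3][CH:6]=[O:8]`.

We walk round the reacting atoms. O8 is joined to C1, C1 to C9, and C9 carries the double bond to C2. On the other side of O8 we have C6, and C6 carries the double bond to C3. In the product C6-O8 rises to a double bond, which gives us the aldehyde. C1-C9 rises to a double bond too. C3-C6 drops to a single bond, and C9-C2 drops to a single bond. The isobutyl group hangs on C9 in both drawings and takes no part in the bookkeeping.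

When C3 and C2 meet, the reacting atoms form a ring of six at the transition state, and the calculation finds it as a chair.

So what do we want to know? How do the bonds change along the path, in separate stages or otherwise? Where on the path does the transition state lie? How far has each of the two sigma bonds come there? And how high is the climb?

Two conventions go up before any number. On bonding, the bond orders are of Wiberg's kind, in the IAO basis. On energies, what follows is electronic energy at B3LYP-D3(BJ)/def2-SVP in the gas phase wherever nothing else is named, with each barrier counted from the minimum at the reactant end of the path.

We start at the reactant end and look at the gap between the two methylene ends, C3 and C2, and at the ether bond from O8 to C1. In the computed path, 3% into the stretch of the path in which the bonds change, the electronic energy at B3LYP-D3(BJ)/def2-SVP in the gas phase stands at 13.9 kcal/mol above the minimum at the reactant end of the path; C3-C2 is 2.68 Å long (bond order 0.05), O8-C1 is 1.48 Å long (0.88).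

Now the question of stages. The computed profile says that along the path the bonds change in one stage.

Next we look for the top. Following the same coordinate, the transition state lies at 42% of the stretch of the path in which the bonds change. As for its character, judged by how far the bond changes have come, the transition state is central. We can also ask which of the two sigma bonds has come further at that place, and here at the transition state, C3-C2 is less advanced than O8-C1.

Each bond has a midpoint of its own on the path, and we write both beside the drawing. For the ether bond, O8-C1 reaches half of its change at 39% of the stretch of the path in which the bonds change. For the new carbon-carbon bond, C3-C2 reaches half of its change at 55% of that stretch.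

Let us step just past the top and look at the same two distances again, with their bond orders. There, 48% into the stretch of the path in which the bonds change, the electronic energy at B3LYP-D3(BJ)/def2-SVP in the gas phase stands at 27.2 kcal/mol above the minimum at the reactant end of the path; C3-C2 is 2.27 Å long (bond order 0.40), O8-C1 is 1.99 Å long (0.35).

That leaves the height of the climb. The path itself has a 27.9 kcal/mol barrier in electronic energy above the minimum at the reactant end of the path at B3LYP-D3(BJ)/def2-SVP in the gas phase. A single-point energy on the same geometries comes out as a 32.9 kcal/mol barrier in electronic energy above the minimum at the reactant end of the path at ωB97M-V/def2-TZVP//B3LYP-D3(BJ)/def2-SVP in the gas phase.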